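Start with what the forecaster had in front of it: the drawn structures, the bonds that change, the level and the medium, and not one number from the calculation. You get the same view now, so here is the step as drawn: `CC(=O)N(C)[C:1]1=[C:8](C(F)(F)F)[O:3][C:5](=[O:6])[C:9]1=[O:4]>>CC(=O)N(C)[C:1]([C:8](C(F)(F)F)=[O:3])=[C:9]=[O:4].[C-:5]#[O+:6]`

The step drawn here, read from left to right, is a loss of carbon monoxide from a furan-2,3-dione to an alpha-oxoketene.

What can you read off the left side? The ring has five atoms: C1, C8, O3, C5 and C9. C5 carries the exocyclic oxygen O6, and C9 carries O4. C1 and C8 share the ring double bond. C1 also bears a nitrogen with a methyl and an acetyl group on it, and C8 bears the trifluoromethyl group. Now the right side. O3-C5 breaks and C5-C9 breaks, and C5 departs with O6 as carbon monoxide, with C5-O6 rising to a triple bond. C9 stays behind as the ketene carbon, still holding O4. C9-C1 rises to a double bond. O3 remains on C8, O3-C8 rises to a double bond, and C1-C8 drops to a single bond.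

So how would you reason from there, with no numbers? The forecaster reasoned that the amide nitrogen on C1 would push electron density into the ring double bond. It thought that this push would help the growing ketene at C9 and the developing carbonyl at C8. The forecaster argued that the trifluoromethyl group would leave C8 eager to take O3 as its own carbonyl oxygen. It also judged that the two neighbouring carbonyl groups would destabilise the ring, and it assumed that the release of a very stable small molecule would compensate. From these considerations the forecaster arrived at a figure for the barrier.

What about the geometry? The forecaster reasoned that the carbon-carbon bond between the two carbonyl groups would be weak and would break ahead of the carbon-oxygen bond. It pictured the forming ketene driving that cleavage, and it argued that the ring oxygen would hold on longer. From this the forecaster inferred a distance for each breaking bond, with C5-C9 the more stretched of the two. It concluded that the bond reorganisation would stand roughly midway, and it called the transition state central.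

Now turn to the calculation. How high is the barrier?

Unless something else is named, an energy here is an electronic energy at ωB97M-V/def2-TZVP on geometries from B3LYP-D3(BJ)/def2-SVP in the gas phase, and a barrier is counted from the reactant at its lowest located minimum.

The barrier in electronic energy above the reactant at its lowest located minimum in the gas phase, always with the saddle point and the minima on both sides as optimised at B3LYP-D3(BJ)/def2-SVP, comes to 26.8 kcal/mol at B3LYP-D3(BJ)/def2-SVP, 26.3 kcal/mol at B3LYP/6-31G(d), 25.6 kcal/mol at B3LYP-D3(BJ)/6-31G(d), 26.7 kcal/mol at ωB97X-D/6-311+G(d,p) and 26.4 kcal/mol at ωB97M-V/def2-TZVP.

The blind forecast of 28.0 kcal/mol for the barrier in electronic energy above the reactant at its lowest located minimum at ωB97M-V/def2-TZVP//B3LYP-D3(BJ)/def2-SVP in the gas phase was 1.6 kcal/mol too high, which counts as a hit.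

For the step as a whole, the calculation has a reaction energy of 13.7 kcal/mol in electronic energy between the separate, relaxed molecules of the two sides at ωB97M-V/def2-TZVP//B3LYP-D3(BJ)/def2-SVP in the gas phase.

What motion carries the molecule over the top? The saddle point has a single imaginary frequency of 263i cm-1. In that motion, of the stretching of the two breaking bonds in the imaginary mode, C5-C9 makes up 70%.

Now take the two breaking bonds one at a time. In the ring you begin with an O3-C5 distance of 1.39 Å at the reactant end of the path, and the optimised saddle point has an O3-C5 distance of 2.14 Å at the transition state.

The forecast of 1.75 Å for O3-C5 was 0.39 Å too short.

Turn to the carbon-carbon bond, which begins with a C5-C9 distance of 1.56 Å at the reactant end of the path and reaches a C5-C9 distance of 2.02 Å at the transition state.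

The forecast of 2.05 Å for C5-C9 was 0.03 Å too long, which counts as a hit.

Distances are one measure, and bonding is another. For what follows, the charges are IAO charges and the bond orders are of Wiberg's kind, in the IAO basis, at B3LYP-D3(BJ)/def2-SVP. What do the ring bonds look like at the saddle point? You find O3-C8 with a bond order of 1.62 at the transition state, C9-C1 with a bond order of 1.35 and C1-C8 with a bond order of 1.21. The two carbonyl groups in play have C5-O6 with a bond order of 2.43 and C9-O4 with a bond order of 1.97. And the departing carbon? C5 carries a charge of 0.47 e on C5 at the reactant end of the path, then a charge of 0.30 e on C5 at the transition state.

Now the bonds that break. The bond order of C5-C9 at the transition state, 0.40, is larger than that of O3-C5, 0.20. At the transition state, O3-C5 is further along than C5-C9, and along the path C5-C9 lags behind O3-C5. Along the path the bonds change in one stage, with a synchronicity of 0.81 at the transition state.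

How far has each bond come? O3-C5 stands at 80% of its change in bond order at the transition state. For the carbon-carbon bond, C5-C9 stands at 55% of its change in bond order. The forecast that C5-C9 would break ahead of O3-C5 does not hold. On average the two breaking bonds stand at 67% of their change in bond order.

The blind forecast that the transition state would be central does not hold: this is a late transition state.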